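On seeing the two structures, the forecaster thought of a cycloaddition in which three atoms of one molecule close a ring onto two carbons of the other. The molecules can be read directly: partner A is `CC(=O)[CH:6]=[N+:7]=[N-:5]`, which bears N5, C6 and N7, and partner B is `[CH:4]#[C:2]C(C)=O`, which bears C2 and C4. As drawn, C6-C4 forms and N5-C2 forms, and the product `CC(=O)[C:2]1=[CH:4][C@H:6](C(C)=O)[N:7]=[N:5]1` holds a ring of five atoms in which C6 has become a saturated carbon.

The forecaster reasoned that an acetyl group on a reacting atom of each molecule should make both of them poor in electrons. It reasoned that the acetyl group on the diazo carbon would weaken that carbon as a nucleophile, while the one on the alkyne would make the terminal carbon the electrophilic end. The pairing of the best nucleophilic atom with the best electrophilic one was expected to give two new bonds of unequal length at the saddle point. The carbon-carbon contact should then be the closer of the two, and the forecaster thought that the nitrogen end would hang back as the poorer nucleophile meeting the poorer acceptor.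

For the height of the barrier, the forecaster argued that two electron-poor molecules should give an electronic barrier neither small nor large. It reasoned that joining two molecules into one would cost translational and rotational entropy, so the free energy of activation should stand well above the electronic one. The release of energy was expected to be moderate, and the forecaster concluded that the transition state would be central.

What does the saddle point look like? The reacting atoms form a ring of five atoms there, and the optimised structure vibrates with a single imaginary frequency of 465i cm-1. Within that motion, of the stretching of the two forming bonds in the imaginary mode, C6-C4 makes up 74%.

How close has the carbon pair come? The optimised geometry has a C6-C4 distance of 2.08 Å at the transition state, against a C6-C4 distance of 1.49 Å at the product end of the path. The blind forecast of 2.18 Å for C6-C4 at the transition state was 0.10 Å too long, which counts as a hit.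

And the nitrogen end? Here the calculation finds an N5-C2 distance of 2.43 Å, to be set beside an N5-C2 distance of 1.43 Å at the product end of the path. On this second contact, the blind forecast of 2.50 Å for N5-C2 at the transition state was 0.07 Å too long, which counts as a hit.

What does it cost to get there? A convention comes in at this point: unless something else is named, an energy here is a free energy (low modes after Grimme, 1 atm) at ωB97M-V/def2-TZVP on geometries from B3LYP-D3(BJ)/def2-SVP in the gas phase, and a barrier is counted from the separated molecules. In electronic terms the climb can be taken apart, and the 18.4 kcal/mol of electronic energy to distort partner A, the 8.4 kcal/mol of electronic energy to distort partner B and the electronic interaction energy of -17.2 kcal/mol between them add up to the barrier of 9.6 kcal/mol in electronic energy above the separated molecules at B3LYP-D3(BJ)/def2-SVP in the gas phase. Between the two shares of distortion, the electronic distortion energy of partner B at B3LYP-D3(BJ)/def2-SVP in the gas phase, 8.4 kcal/mol, is smaller than that of partner A, 18.4 kcal/mol.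

How high is the barrier once the thermal terms are in? Several functionals were tried on the same geometry, among them one giving a barrier of 28.6 kcal/mol in free energy (low modes after Grimme, 1 atm) above the separated molecules at M06-2X/def2-TZVP//B3LYP-D3(BJ)/def2-SVP in the gas phase. The reference value is a barrier of 27.1 kcal/mol in free energy (low modes after Grimme, 1 atm) above the separated molecules at ωB97M-V/def2-TZVP//B3LYP-D3(BJ)/def2-SVP in the gas phase. As to the height, the blind forecast of 27.0 kcal/mol for the barrier in free energy (low modes after Grimme, 1 atm) above the separated molecules at ωB97M-V/def2-TZVP//B3LYP-D3(BJ)/def2-SVP in the gas phase was 0.1 kcal/mol too low, which counts as a hit.

Where does the path end? Ring closure comes with a -34.1 kcal/mol reaction energy in free energy (low modes after Grimme, 1 atm) between the separate, relaxed molecules of the two sides at ωB97M-V/def2-TZVP//B3LYP-D3(BJ)/def2-SVP in the gas phase.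

How far along are the bonds at the top? One definition is needed: by bond order is meant the Wiberg bond order in the IAO basis, by charge the IAO charge, at B3LYP-D3(BJ)/def2-SVP. On that measure C6-C4 has covered 37% of the way to its product bond order at the transition state, and N5-C2 has covered 19% of the way to its product bond order. Over both contacts, the two forming bonds have made 28% of their change in bond order on average. Concerning the place of the saddle point on the path, the blind forecast that the transition state would be central does not hold: this is an early transition state.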